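`CCO[CH2:1][C:6][Cl:7]`

A: The two structures differ in a single group on C1. In `CCO[CH2:1][C:6][Cl:7]` the oxygen of an ethoxy group is bonded directly to C1, and in `COC([CH2:1][C:6]Cl)OC` that place goes to the dimethoxymethyl group, a carbon bearing two methoxy groups. The rest is the same: C1 carries two hydrogens and is joined to C6, and C6 carries Cl7 and no hydrogen.

B: And what happens to them?

A: One hydrogen shifts across, drawn for the ethoxy member as `CCO[CH2:1][C:6][Cl:7]>>CCO/[CH:1]=[CH:6]\[Cl:7]` and for the dimethoxymethyl member as `COC(OC)[CH2:1][C:6]Cl>>COC(OC)/[CH:1]=[CH:6]\Cl`. H1-C6 forms, H1-C1 breaks, and C1-C6 rises to a double bond.

B: So the varied group stands on C1, an atom that loses a bond, and C1 is bonded to the atom that gains one. Does the barrier change with that group? Does the change show up in H1-C1, in H1-C6, or in both? Does it reach the end of the step?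

A: Start with the barrier. Unless the sentence names something else, read every energy as electronic energy at ωB97M-V/def2-TZVP on geometries from B3LYP-D3(BJ)/def2-SVP in the gas phase and every barrier as measured from the reactant at its lowest located minimum. In the calculation, going from the dimethoxymethyl member to the ethoxy member lowers the barrier in electronic energy above the reactant at its lowest located minimum at ωB97M-V/def2-TZVP//B3LYP-D3(BJ)/def2-SVP in the gas phase by 6.4 kcal/mol, from 11.5 kcal/mol to 5.1 kcal/mol.

B: The group stands on C1. The bond to ask about next is H1-C1. How long is it at each transition state?

A: In the optimised structures, H1-C1 at the transition state of the dimethoxymethyl member, 1.30 Å, is longer than that bond at the transition state of the ethoxy member, 1.24 Å.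

B: Now the other end of the moving hydrogen, H1-C6.

A: For that bond, H1-C6 at the transition state of the ethoxy member, 1.48 Å, is longer than that bond at the transition state of the dimethoxymethyl member, 1.33 Å.

B: Set the two bonds side by side inside each member.

A: Within the dimethoxymethyl member, H1-C6 at the transition state of the dimethoxymethyl member, 1.33 Å, and H1-C1, 1.30 Å, are about the same. Within the ethoxy member, H1-C6 at the transition state of the ethoxy member, 1.48 Å, is longer than H1-C1, 1.24 Å.

B: Bond orders are Wiberg bond orders in the IAO basis, at B3LYP-D3(BJ)/def2-SVP. Counted that way, how far have H1-C1 and H1-C6 come?

A: Side by side, the mean share of their change in bond order that the two forming and breaking bonds have made at the transition state of the ethoxy member, 32%, is smaller than that at the transition state of the dimethoxymethyl member, 46%. Inside the ethoxy member, H1-C1 and H1-C6 are about equally far along at the transition state of the ethoxy member.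

B: How evenly do the bonds change, and where on the path does each transition state stand?

A: On evenness, the synchronicity at the transition state of the dimethoxymethyl member, 0.97, and that at the transition state of the ethoxy member, 0.95, are about the same. On position, the transition state of the ethoxy member is early, and the transition state of the dimethoxymethyl member is central.

B: Where does each step end?

A: At the product, the reaction energy in electronic energy between the reactant and the product, each at its lowest located minimum at ωB97M-V/def2-TZVP//B3LYP-D3(BJ)/def2-SVP in the gas phase for the ethoxy member, -59.5 kcal/mol, is lower than that for the dimethoxymethyl member, -57.4 kcal/mol.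

B: And the two barriers from the geometry method itself?

A: Computed that way, the barrier in electronic energy above the reactant at its lowest located minimum at B3LYP-D3(BJ)/def2-SVP in the gas phase for the dimethoxymethyl member, 11.8 kcal/mol, is higher than that for the ethoxy member, 5.0 kcal/mol.

B: Does the mean share of change in bond order go along with the barrier in this pair?

A: In this pair the lower barrier in electronic energy above the reactant at its lowest located minimum at ωB97M-V/def2-TZVP//B3LYP-D3(BJ)/def2-SVP in the gas phase goes with the smaller mean share of their change in bond order that the two forming and breaking bonds have made at the transition state.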